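`CC[N:1](/[CH:2]=[N:8]/CC#N)[C:9](C)=O>>CC/[N:1]=[CH:2]/[N:8](CC#N)[C:9](C)=O`

`CC[N:1](/[CH:2]=[N:8]/C(F)(F)F)[C:9](C)=O>>CC/[N:1]=[CH:2]/[N:8](C(F)(F)F)[C:9](C)=O`

The pair shown is made of two reactions of a single class: each time, from left to right as drawn, a 1,3-shift of an acyl group between the two nitrogens of an amidine.

One group is changed between the two reactions: the cyanomethyl member has a cyanomethyl group on N8, and the trifluoromethyl member has a trifluoromethyl group there. On the left-hand side of each reaction, N1 carries an ethyl group and an acetyl group, whose carbonyl carbon is C9. N1 is also bonded to C2, which bears one hydrogen and is double-bonded to N8. On the right-hand side stands an isomer, with the acetyl group on N8 and N1 bonded only to the ethyl group and C2. The right-hand side has the new bond C9-N8, and C9-N1 breaks. N1-C2 rises to a double bond, and C2-N8 drops to a single bond. The changed group stands on N8 on both sides, directly on an atom whose bonds change. On the left-hand side, N8 holds it beside the double bond to C2; on the right-hand side, N8 holds it beside single bonds to C2 and C9. In the cyanomethyl member, the atom joined to N8 is a methylene carbon bearing the cyano group; in the trifluoromethyl member, it is the carbon bearing three fluorine atoms.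

Lower means further towards the negative; at 1.0 kcal/mol or less apart, two reaction energies are too close to call; the same structures, optimised at B3LYP-D3(BJ)/def2-SVP, are used for both kinds of energy, and the harmonic frequencies come from that level; the four reaction energies are computed at B3LYP-D3(BJ)/def2-SVP for the gas phase; one definition serves both members: right-hand side less left-hand side, taken between the reactant and the product, each at its lowest located minimum; the zero-point-corrected energy of a molecule is its electronic energy together with what its harmonic vibrations hold at absolute zero.

In electronic energy the cyanomethyl member shows a reaction energy of 0.8 kcal/mol, the trifluoromethyl member one of 15.2 kcal/mol: the cyanomethyl member is lower in reaction energy by 14.4 kcal/mol.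

Taken in the zero-point-corrected energy, the reaction energy is 0.5 kcal/mol in the cyanomethyl member's case and 14.4 kcal/mol in the trifluoromethyl member's: a difference of 13.9 kcal/mol, and the cyanomethyl member lies lower.

On paper, the trifluoromethyl member's reaction forwards and the cyanomethyl member's backwards add up to an exchange, whose energy is the trifluoromethyl member's reaction energy less the cyanomethyl member's.

Between electronic energy and the zero-point-corrected energy the shifts in reaction energy are -0.3 kcal/mol for the cyanomethyl member, -0.8 kcal/mol for the trifluoromethyl member: the difference goes from +14.4 kcal/mol to +13.9 kcal/mol, a change of 0.5 kcal/mol.

The count for this class covers 70 pairs built from 65 reactions: the median sizes are 0.4 kcal/mol for the shift of a reaction energy and 0.3 kcal/mol for the change of a difference; in eight pairs out of ten the change stays at 0.4 kcal/mol or less; for the 43 pairs that can be ranked in electronic energy, the ranking in the zero-point-corrected energy is the same in 39, reversed in none and too close to call in 4; the pairs counted for the class include this pair.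

In the case of one more pair from this class, take the difference in the zero-point-corrected energy to be its value in electronic energy: within 0.4 kcal/mol of that value eight times out of ten; in 39 of the 43 ranked pairs the lower member stays the same; a difference changes by 0.3 kcal/mol in the median, a reaction energy on its own shifts by 0.4 kcal/mol: more, though not twice as much; what is measured is the change of the kind of energy, not the error of the harmonic treatment.

This pair's own difference changes by 0.5 kcal/mol between the two settings, outside the rule's 0.4 kcal/mol; the ranking is the same both times: the cyanomethyl member lies lower in electronic energy and in the zero-point-corrected energy.

How often such an estimate holds was counted on some computed cases of the class; for further cases it may hold less often.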